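Two molecules meet here, and the groups next to their reacting atoms can be read straight from the drawing. In `CN(C)C(=O)[CH:5]=[N+:4]=[N-:7]` the diazo unit runs C5, N4, N7: C5 bears one hydrogen and the dimethylamide group, attached through its carbonyl carbon, while N7 is the bare terminal nitrogen. In `COC(=O)C[C:9]#[CH:6]` the triple bond joins C9 and C6. C6 is the terminal carbon and carries a hydrogen, while C9 carries a methylene group, and that methylene leads on to the methyl ester. The triple bond thus has one substituted end and one unsubstituted end, the diazo unit has two distinct ends of its own, and there are two ways of joining them.

In one way C5 goes to C6 and N7 goes to C9, as `CN(C)C(=O)[CH:5]=[N+:4]=[N-:7].COC(=O)C[C:9]#[CH:6]>>COC(=O)C[C:9]1=[CH:6][C@@H:5](C(=O)N(C)C)[N:4]=[N:7]1` draws it. C5-C6 and N7-C9 form, and in the ring that closes, `COC(=O)C[C:9]1=[CH:6][C@@H:5](C(=O)N(C)C)[N:4]=[N:7]1`, the substituted carbon C9 is bonded to nitrogen. In the other way, `CN(C)C(=O)[CH:5]=[N+:4]=[N-:7].COC(=O)C[C:9]#[CH:6]>>COC(=O)C[C:9]1=[CH:6][N:7]=[N:4][C@@H:5]1C(=O)N(C)C`, C5-C9 and N7-C6 form, and in `COC(=O)C[C:9]1=[CH:6][N:7]=[N:4][C@@H:5]1C(=O)N(C)C` the substituted carbon C9 is bonded to C5. On both paths C5-N4 drops to a single bond and C6-C9 drops from a triple to a double bond. The first way goes by the name of the substituted carbon at nitrogen path, the second by that of the substituted carbon at carbon path.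

The forecaster reasoned that C5 would act as the nucleophilic end of the diazo unit and N7 as its electrophilic end. It thought that the methylene group would act as a weak donor and leave C6 the better acceptor for C5, but that polarity is probably mistaken, since a donor on C9 tends to make C6 the more nucleophilic end of the triple bond. The forecaster argued that the amide on C5 and the ester-bearing chain on C9 would stand in each other's way if C5-C9 formed. From that same premise about C6, it reasoned that N7-C6 would then be a mismatch of polarity as well. The forecaster judged that the electronic bias would be limited, and it thought that the unconjugated methylene group would be the reason. The forecaster expected that the substituted carbon at nitrogen path would have the lower barrier, and it guessed a figure for the gap between the two.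

The level is ωB97M-V/def2-TZVP//B3LYP-D3(BJ)/def2-SVP in the gas phase, the energies are given in electronic energy and a barrier is counted from the separated molecules, unless something else is named. The blind forecast that the substituted carbon at nitrogen path would have the lower barrier does not hold: the barrier in electronic energy above the separated molecules at ωB97M-V/def2-TZVP//B3LYP-D3(BJ)/def2-SVP in the gas phase on the substituted carbon at carbon path, 16.5 kcal/mol, is lower than that on the substituted carbon at nitrogen path, 17.8 kcal/mol. As for the size of the gap, the blind forecast of 2.5 kcal/mol for the gap by which the substituted carbon at nitrogen path would lie below the other, both barriers taken in electronic energy above the separated molecules at ωB97M-V/def2-TZVP//B3LYP-D3(BJ)/def2-SVP in the gas phase, came out 3.8 kcal/mol too large.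

The geometries of the two saddle points come next. In both transition states the reacting atoms form a ring of five atoms, and the amide carbonyl group on C5 is s-trans. By bond order is meant the Wiberg bond order in the IAO basis, at B3LYP-D3(BJ)/def2-SVP. On the path that joins C5 to C6, the optimised structure has 2.19 Å for C5-C6 and 2.29 Å for N7-C9 at the transition state of the substituted carbon at nitrogen path. At this point on average the two forming bonds stand at 28% of their change in bond order, and the structure comes with a synchronicity of 0.87 at the transition state of the substituted carbon at nitrogen path. Across the fork, the rival saddle point has 2.26 Å for C5-C9 and 2.23 Å for N7-C6 at the transition state of the substituted carbon at carbon path. There on average the two forming bonds stand at 28% of their change in bond order, and the structure comes with a synchronicity of 0.94 at the transition state of the substituted carbon at carbon path.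

With both paths followed to their saddle points, the comparison can be stated: the substituted carbon at carbon path is favoured over the substituted carbon at nitrogen path, of the paths computed, and the barrier in electronic energy above the separated molecules at ωB97M-V/def2-TZVP//B3LYP-D3(BJ)/def2-SVP in the gas phase of the substituted carbon at carbon path lies 1.3 kcal/mol below that of the substituted carbon at nitrogen path.

What sets the two saddle points apart? On the position along the path, the transition state is early in both paths, and the mean share of their change in bond order that the two forming bonds have made at the transition state of the substituted carbon at nitrogen path, 28%, and that at the transition state of the substituted carbon at carbon path, 28%, are about the same. How evenly do the two new bonds form? The synchronicity at the transition state of the substituted carbon at nitrogen path, 0.87, is smaller than that at the transition state of the substituted carbon at carbon path, 0.94. On the product side, the reaction energy in electronic energy between the separate, relaxed molecules of the two sides at ωB97M-V/def2-TZVP//B3LYP-D3(BJ)/def2-SVP in the gas phase on the substituted carbon at carbon path, -55.3 kcal/mol, is lower than that on the substituted carbon at nitrogen path, -53.1 kcal/mol. For the method that supplied the geometries, the barrier in electronic energy above the separated molecules at B3LYP-D3(BJ)/def2-SVP in the gas phase on the substituted carbon at nitrogen path, 11.9 kcal/mol, is higher than that on the substituted carbon at carbon path, 10.3 kcal/mol.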